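How high a barrier stands between this aryl radical and the allyl group on its own nitrogen?

Here is the step as drawn: `c1cc(C#N)[c:1]c(N(C(COc2ccc(cc2)C(c2cc(ccc2Br)Cl)=O)=O)C[CH:3]=[CH2:2])c1Cl>>c1(C#N)[c:1]2[C@@H:3]([CH2:2])CN(c2c(cc1)Cl)C(=O)COc1ccc(C(c2cc(Cl)ccc2Br)=O)cc1`. What happens here is an attack of an aryl radical on an allyl group that closes a five-membered ring.

Reading it as I read any scheme, I look for the bonds. One bond forms, C3-C1, and no bond breaks. C2-C3 becomes a single bond. The unpaired electron sits on C1 in the reactant and on C2 in the product, a methylene end outside the new ring.

Now the neighbours. C1 sits in the benzene ring between the carbon bearing the cyano group and the carbon bearing the nitrogen. A chlorine stands on the other side of that nitrogen-bearing carbon. The nitrogen is an amide nitrogen, and a methylene links it to C3. The acyl side runs through an ether oxygen out to a diaryl ketone carrying bromine and chlorine.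

Two questions come up for the transition state. How close are C1 and C3 there? How much has the alkene bond stretched? For reference, the drawn alkene has C2-C3 at 1.32 Å at the start of the path. The transition state shows a C3-C1 length of 2.30 Å at the saddle point, alongside C2-C3 measuring 1.35 Å at the saddle. The product has C3-C1 at 1.52 Å at the product end of the path, alongside C2-C3 measuring 1.48 Å in the path's last minimum.

Now for what the step costs. The source of both energies and geometries is a neural network potential named OrbMol v2. For the energies, barriers start from the minimum on the reactant side, as gas-phase electronic energy. How high is the climb to close this ring? The computation finds a barrier of 2.6 kcal/mol. And where does the step finish? The ring closure comes with a reaction energy of -32.3 kcal/mol, between the path's two minima. The barrier rests on a single starting conformer. The potential imitates ωB97M-V in def2-TZVPD.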